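Question: for the reaction `C=CC[N+:2](=[CH2:7])[O-:1].C=CC[CH:5]=[CH2:6]>>C=CC[N:2]1[CH2:7][C@H:5](CC=C)[CH2:6][O:1]1`, which bonds change in this step, and how high is its barrier?

The ring of atoms in which the bonds change has five members at the saddle point, and the shape of this transition state is endo. The nitrone `C=CC[N+:2](=[CH2:7])[O-:1]` brings three of these atoms, O1, N2 and C7, and the diene `C=CC[CH:5]=[CH2:6]` brings two, C5 and C6. As drawn, N2 carries a formal positive charge and is joined to C7 by a double bond and to O1 by a single bond, and O1 carries a formal negative charge. C7 is a methylene end of the nitrone. N2 also holds an allyl group, which takes no part in the bond changes. In the diene, C5 and C6 are the two carbons of one of the two carbon-carbon double bonds: C6 is a methylene end, and C5 carries the rest of the chain, an allyl group. The other double bond of the diene reappears intact in the product, as does the double bond of the allyl group on N2.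

The product `C=CC[C@@H:5]1[CH2:6][O:1][N:2](CC=C)[CH2:7]1` shows how the two ends pair up. Two bonds form. C7-C5 forms, joining the carbon of the nitrone to the substituted alkene carbon. O1-C6 forms, joining the oxygen to the methylene end of the alkene. C7-N2 drops to a single bond, and C5-C6 drops to a single bond. N2-O1 is drawn as a single bond on both sides of the arrow.

The product is a neutral five-membered ring of O1, N2, C7, C5 and C6, with one allyl group on N2 and another on C5, and C5 is a stereocentre as drawn.

How high is the barrier of this step?

Energies are electronic, at B3LYP-D3(BJ)/def2-SVP; the barrier is counted from the complex of the two partners; each number in a solvent rests on single points at the gas-phase geometries and is set against the gas phase; 0.5 kcal/mol or less counts as about the same.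

The calculation finds a barrier of 15.7 kcal/mol in the gas phase for this addition.

For acetonitrile, the conductor-like model raises the barrier by 0.8 kcal/mol; SMD raises it by 0.1 kcal/mol: the second counts as about the same as in the gas phase.

For toluene, the conductor-like model raises the barrier by 0.4 kcal/mol; SMD leaves it unchanged to the tenth of a kcal/mol: both count as about the same as in the gas phase.

Acetonitrile and toluene leave the barrier about where the other does, 0.4 kcal/mol apart, both in the conductor-like model.

Charges are IAO charges.

The labelled atoms are O1, N2 and C7 of the nitrone and C5 and C6 of the diene, and at them C7-C5 and O1-C6 form, and C7-N2 and C5-C6 drop to single bonds.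

At the transition state the labelled atoms bear 0.30 e less charge, signs aside, than at the reactant end of the path.

Of every 100 steps computed alike whose labelled atoms bear over 0.10 e less charge, signs aside, at the transition state, acetonitrile in the conductor-like model lowers the barrier in 31, leaves it about the same in 36 and raises it in 33: this step is one of the 33 with the higher barrier; in SMD acetonitrile leaves this step's barrier about the same.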